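Exam question: how does the reaction `CC(=O)OC[C:1](=[O:2])[CH2:5][Si:9](C)(C)C>>CC(=O)OC[C:1]([O:2][Si:9](C)(C)C)=[CH2:5]` run, and how high is its barrier?

In the reactant, C1 carries the carbonyl oxygen O2. On one side C1 is joined to C5, a methylene carbon, and on the other to a methylene group that bears the acetate ester. C5 carries the trimethylsilyl group through Si9. In the product, Si9 is bonded to O2, and C1 and C5 are joined by a double bond. Si9-O2 forms and Si9-C5 breaks. C1-O2 drops to a single bond, and C5-C1 rises to a double bond. The step drawn here, read from left to right, is a 1,3-shift of a silyl group from carbon to oxygen.

The forecaster thought that silicon would tolerate an expanded coordination. The forecaster pictured O2 beginning to bond to Si9 to give pentacoordinate silicon. It reasoned that Si9-C5 would let go only then, and that Si9-O2 would therefore run ahead of Si9-C5. The forecaster expected both changes to pass through a single saddle point with no intermediate, in one stage. The forecaster argued that partly breaking a strong carbon-silicon bond should cost energy, and that the strength of the new silicon-oxygen bond should keep the barrier from being prohibitive. The forecaster reasoned that bond making and bond breaking would both be partial at the saddle point, and that the transition state should lie roughly midway, central on the way.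

Now the calculation. The level is B3LYP-D3(BJ)/def2-SVP in the gas phase and the energies are given in electronic energy, unless something else is named; a barrier is counted from the minimum at the reactant end of the path. By bond order is meant the Wiberg bond order in the IAO basis, by charge the IAO charge.

The atoms to watch are Si9, O2 and C5, and at 3% of the stretch of the path in which the bonds change the electronic energy at B3LYP-D3(BJ)/def2-SVP in the gas phase is 15.3 kcal/mol above the minimum at the reactant end of the path, with Si9-O2 at 2.47 Å (bond order 0.08), Si9-C5 at 1.97 Å (0.75).

Where does the transition state lie? The transition state comes at 51% of the stretch of the path in which the bonds change. The blind forecast that the transition state would be central holds: the two forming and breaking bonds have made 53% of their change in bond order at the transition state, on average: by that measure (under 40% early, over 60% late) it is central; where it lies on the way, in per cent of the stretch, is another measure. As to the sequence, the blind forecast that Si9-O2 would change before Si9-C5 along the path stays open: the calculation does not settle it.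

How high is the climb? The calculation gives a barrier of 31.2 kcal/mol in electronic energy above the minimum at the reactant end of the path at ωB97M-V/def2-TZVP//B3LYP-D3(BJ)/def2-SVP in the gas phase. Beside it stands a barrier of 35.8 kcal/mol in electronic energy above the minimum at the reactant end of the path at B3LYP-D3(BJ)/def2-SVP in the gas phase. The blind forecast of 31.0 kcal/mol for the barrier in electronic energy above the minimum at the reactant end of the path at B3LYP-D3(BJ)/def2-SVP in the gas phase came out 4.8 kcal/mol too low. On the shape of the path, the blind forecast that the path would run in one stage holds: along the path the bonds change in one stage.

Back to Si9-O2 and Si9-C5: at 99% of the stretch of the path in which the bonds change the electronic energy at B3LYP-D3(BJ)/def2-SVP in the gas phase is 13.5 kcal/mol above the minimum at the reactant end of the path, with Si9-O2 at 1.77 Å (bond order 0.67), Si9-C5 at 2.81 Å (0.02). At 99% of that stretch the path is not yet at its end: the energy there lies 20.8 kcal/mol above the minimum at the product end of the path. The calculation finds a reaction energy of -7.3 kcal/mol in electronic energy between the minima at the two ends of the path at B3LYP-D3(BJ)/def2-SVP in the gas phase.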